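How high is the barrier of the step `CCOC(=O)c1ccc([C:2]2=[CH:1][C:7](=[O:6])[C:8](=[O:4])[O:5]2)cc1>>CCOC(=O)c1ccc([C:2]([CH:1]=[C:7]=[O:6])=[O:5])cc1.[C-:8]#[O+:4]`, and what does its transition state look like? On seeing the structures, the forecaster thought that C8 would leave with its own oxygen O4 and that the four remaining ring atoms would unfold into an open chain.

The step drawn here, read from left to right, is a loss of carbon monoxide from a furan-2,3-dione to an alpha-oxoketene.

The drawing fixes what has to change. The ring of the reactant has five atoms: O5, C2, C1, C7 and C8. C7 carries O6, C8 carries O4, and C2 carries the benzene ring whose para position holds the ethyl ester group. Two bonds break, O5-C8 and C8-C7, and both of them end at C8, so that carbon departs with nothing but O4 attached. On the side that stays, O5-C2 rises to a double bond, C7-C1 rises to a double bond and C1-C2 drops to a single bond; on the side that leaves, C8-O4 rises to a triple bond. Three questions remain: how high the barrier is, how long the two breaking bonds are at the saddle point, and where that saddle point lies on the path.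

For the barrier, the forecaster reasoned that losing a stable small molecule with good orbital overlap along the path would ease the climb. For the lengths, the forecaster judged the link between the carbonyl carbons C8 and C7 to be the weakest in the ring. It reasoned that this bond should stretch further at the saddle point than the acyl-oxygen bond O5-C8. It expected O5-C8 to be only moderately elongated. For the position, the forecaster argued that the product side should be uphill in electronic energy. The forecaster reasoned that two bonds would be largely broken before the compensating pi bonds were formed. It concluded that the transition state should lie past the midpoint and count as late.

Now the computed path. The optimised saddle point has a single imaginary frequency of 261i cm-1, and the path has a single stage. Take the carbon-oxygen ring bond at C8, with O5-C8 measuring 1.39 Å at the reactant end of the path, then O5-C8 measuring 2.08 Å at the transition state. The forecast of 1.74 Å for O5-C8 was 0.34 Å too short. The carbon-carbon ring bond at C8 shows C8-C7 measuring 1.56 Å at the reactant end of the path, then C8-C7 measuring 2.08 Å at the transition state. The forecast of 1.98 Å for C8-C7 was 0.10 Å too short, which counts as a hit. The guess that C8-C7 would stretch further than O5-C8 did not hold.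

How far has each bond come? Bond orders are Wiberg bond orders in the IAO basis and charges are IAO charges, at B3LYP-D3(BJ)/def2-SVP. The saddle point carries a bond order of 0.24 for O5-C8 at the transition state and a bond order of 0.36 for C8-C7. The bonds on the side that stays show a bond order of 1.56 for O5-C2, a bond order of 1.44 for C7-C1 and a bond order of 1.20 for C1-C2. The departing carbon and its oxygen have a bond order of 2.39 for C8-O4. At the centre of the change, the reactant has 0.47 e on C8 at the reactant end of the path, and the saddle point has 0.27 e on C8 at the transition state. In the motion across the saddle, of the stretching of the two breaking bonds in the imaginary mode, O5-C8 makes up 35%. At the transition state, O5-C8 is further along than C8-C7, with a synchronicity of 0.87 at the transition state. O5-C8 has made 76% of its change in bond order at the transition state, and C8-C7 has made 59% of its change in bond order. The two breaking bonds have made 67% of their change in bond order on average, and the blind forecast that the transition state would be late holds: the saddle point is late.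

The energy of the step remains. What follows is electronic energy at ωB97M-V/def2-TZVP on geometries from B3LYP-D3(BJ)/def2-SVP in the gas phase wherever nothing else is named, with each barrier counted from the reactant at its lowest located minimum. The step as drawn has a 14.2 kcal/mol reaction energy in electronic energy between the separate, relaxed molecules of the two sides at ωB97M-V/def2-TZVP//B3LYP-D3(BJ)/def2-SVP in the gas phase. A surrounding continuum enters as well. Going from the gas phase to the SMD (solvation model based on density) continuum model of toluene at B3LYP-D3(BJ)/def2-SVP, in electronic energy, raises the barrier, counted from the reactant at its lowest located minimum, by 2.9 kcal/mol. Going from the gas phase to the SMD (solvation model based on density) continuum model of acetonitrile at B3LYP-D3(BJ)/def2-SVP, in electronic energy, raises the barrier, counted from the reactant at its lowest located minimum, by 4.5 kcal/mol. The choice of functional is the remaining question. With the saddle point and the minima on both sides kept as optimised at B3LYP-D3(BJ)/def2-SVP, the barrier in electronic energy above the reactant at its lowest located minimum in the gas phase comes to 28.4 kcal/mol at B3LYP-D3(BJ)/def2-SVP, 30.9 kcal/mol at M06-2X/6-31G(d), 33.0 kcal/mol at ωB97X-D/def2-SVP, 30.0 kcal/mol at ωB97X-D/def2-TZVP and 28.1 kcal/mol at ωB97M-V/def2-TZVP. The blind forecast of 31.0 kcal/mol for the barrier in electronic energy above the reactant at its lowest located minimum at ωB97M-V/def2-TZVP//B3LYP-D3(BJ)/def2-SVP in the gas phase was 2.9 kcal/mol too high.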